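A: Which bonds form and break in the step drawn here? `[Au+:2]<-1(<-[P:5](C(C)C)(C(C)C)C(C)C)<-[C:3](#[C:4]1C)c1c([NH2:1])ccc(C(N[C@@H](c2ccc(F)cc2)C)=O)c1>>[Au:2](<-[P:5](C(C)C)(C(C)C)C(C)C)[C:3]1c2c([NH2+:1][C:4]=1C)ccc(C(=O)N[C@H](C)c1ccc(F)cc1)c2`

B: In the drawing C4-N1 forms, and Au2-C4 breaks.

A: What sits on the metal?

B: The ligands of Au2 at the start include triisopropylphosphine, and the other partner is the alkyne C3-C4, held side-on, with a methyl group on C4 and an aniline ring on C3. That ring also bears an amide, whose nitrogen carries a stereocentre with a methyl group and a fluorophenyl group. In the end drawing, N1 sits as an ammonium nitrogen in a new ring fused to the benzene ring, and gold is bonded to C3. The whole holds a single positive charge, and no counterion was included.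

A: What kind of step is this?

B: The step is the closure of a five-membered ring by a neighbouring heteroatom on a gold-bound alkyne.

A: How was it computed?

B: Behind the energies and structures stands the neural network potential OrbMol v2.

A: What did the forecaster have to work from?

B: The forecaster was given the drawing, the kind of step, the method and a note on the starting form, and no number. The forecaster judged the isopropyl phosphine a strong donor that dulled the gold somewhat yet left a good cationic pi acid, and reckoned that it would help the metal slide more than it hindered the attack, as it also stabilised the final gold-vinyl sigma bond. To reach the saddle point, it reasoned, gold had to slip from its side-on hold toward C3 and leave C4 open to N1, while the alkyne bent strongly within the forming ring. It judged that the amide para to the amine drew density from N1, whose electrons were already partly shared with the ring, and that this weakened the nitrogen as a nucleophile. It also reasoned that the methyl group on C4 added mild hindrance but helped carry the positive charge building there, and it took these points together to suggest a moderate barrier. At the end it saw a charged nitrogen with no base to take a proton and with its ring conjugation gone, and it therefore looked for only mild exothermicity. It pictured a fairly central saddle point, with the new bond well advanced and Au2-C4 stretched well past its bound length.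

A: What did the calculation find for the reacting atoms?

B: C4-N1 moves from 2.31 Å in the transition structure to 1.53 Å at the end. At the start Au2-C4 is 2.28 Å, at the saddle point 2.82 Å, at the end 3.13 Å. Au2-C3 goes from 2.29 Å at the start to 2.11 Å at the transition state and to 2.07 Å at the end. At the start C3-C4 is 1.23 Å, at the saddle point 1.26 Å, at the end 1.33 Å. At the start the angle Au2-C3-C4 is 74°, at the transition state 111°, at the end 132°.

A: And the phosphine?

B: At the start Au2-P5 is 2.31 Å, at the saddle point 2.31 Å, at the end 2.32 Å. The angle P5-Au2-C3 moves from 171° in the transition state to 172° at the end.

A: And the energies?

B: OrbMol v2 was fitted to ωB97M-V/def2-TZVPD, and a small network trained at that level on like steps corrected the electronic energies. The electronic energies hold no zero-point energy. Barriers are counted from the starting form, as gas-phase electronic energy. The path crosses a saddle point 14.4 kcal/mol above the start. The barrier rests on a single starting conformer. The end lies 5.0 kcal/mol below the start. The profile gives 19.4 kcal/mol for the reverse step.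

A: How did the forecast fare on energy?

B: On the barrier the forecaster said 15.0 kcal/mol, which is 0.6 kcal/mol too high. The guess of -6.0 kcal/mol for the end minus the start ended up 1.0 kcal/mol too low.

A: And on geometry?

B: The forecast of 2.00 Å for C4-N1 at the saddle point was 0.31 Å too short. On Au2-C4 at the saddle the forecaster named 2.70 Å, which is 0.12 Å too short.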